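Start with what sits where in `C[CH2:5][NH:6][CH:3](O)[CH3:8]`. C3 carries a hydroxyl group, the methyl group C8 and the nitrogen N6. On the other side of N6 stands C5, the methylene carbon of an ethyl group, and H5 is a hydrogen on it. The products are `C/[CH:5]=[NH+:6]/[CH-:3]O` and methane, `[CH4:8]`. To get there, C3-C8 breaks, C5-H5 breaks and C8-H5 forms. As drawn, C5-N6 rises to a double bond, N6 takes a formal positive charge and C3 a formal negative one. The reacting atoms C8, C3, N6, C5 and H5 make up a ring of five atoms at the transition state.

What would one make of this from the structures alone? The forecaster reasoned that the methyl carbon has no way to take up electrons, so that it would leave as something like a methyl anion until H5 arrived. It reasoned that a charge-separated product with no medium around it should make the step strongly uphill, and it expected a late transition state for that reason. The forecaster thought that the carbon-carbon bond would have to stretch before C8 could catch the hydrogen. It therefore expected a path in two stages, the heavy-atom bond loosening and then the hydrogen shifting. Within the hydrogen shift, the forecaster expected C5-H5 to change before C8-H5. With charge separation and no stabilising group in sight, it guessed a barrier near the top of what closed-shell eliminations could show.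

Now to the path itself, with two conventions up front. For the energies, the level is B3LYP-D3(BJ)/def2-SVP in the gas phase and the energies are given in electronic energy, unless something else is named; a barrier is counted from the minimum at the reactant end of the path. For the bonds, by bond order is meant the Wiberg bond order in the IAO basis.

The place to begin is the reactant end of the stretch, with an eye on the distance from the methyl carbon to the hydrogen it has to pick up. There, at 2% of the stretch of the path in which the bonds change the electronic energy at B3LYP-D3(BJ)/def2-SVP in the gas phase is 34.6 kcal/mol above the minimum at the reactant end of the path, with C8-H5 at 2.21 Å (bond order 0.01), C3-C8 at 1.88 Å (0.87), C5-H5 at 1.09 Å (0.92).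

The next thing to look at is the carbon-carbon bond further on, and what the two bonds to H5 are doing beside it. In the calculation, at 49% of that stretch the energy is 72.5 kcal/mol, with C8-H5 at 1.82 Å (bond order 0.13), C3-C8 at 2.41 Å (0.57), C5-H5 at 1.12 Å (0.82).

Where does the top of the hill come? The computed path says that the transition state comes at 64% of the stretch of the path in which the bonds change. On its position, the blind forecast that the transition state would be late does not hold: judged by how far the bond changes have come, the transition state is central.

How are the three bond changes spread over the stretch? For the carbon-carbon bond, C3-C8 is half changed at 54% of the stretch of the path in which the bonds change. For the hydrogen's old bond, C5-H5 is half changed at 64% of that stretch, and for its new one, C8-H5 is half changed at 64% of that stretch. At the top itself, at the transition state, C5-H5 is less advanced than C3-C8. The blind forecast that the path would run in two stages does not hold: the path has a single stage. As to the sequence within the hydrogen transfer, the forecast that C5-H5 would change before C8-H5 along the path stays open: the calculation does not settle it.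

That leaves the height of the climb. The path's own level gives a barrier of 81.9 kcal/mol in electronic energy above the minimum at the reactant end of the path at B3LYP-D3(BJ)/def2-SVP in the gas phase. An energy on the same geometries gives a barrier of 90.6 kcal/mol in electronic energy above the minimum at the reactant end of the path at ωB97M-V/def2-TZVP//B3LYP-D3(BJ)/def2-SVP in the gas phase. Regarding the height, the blind forecast of 95.0 kcal/mol for the barrier in electronic energy above the minimum at the reactant end of the path at B3LYP-D3(BJ)/def2-SVP in the gas phase lies 13.1 kcal/mol over the calculated value.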